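`C[N+:5]([C-:9](c1ccncc1)[CH:2]=[CH2:6])=[CH2:4]>>C[N:5]1[C:9](c2ccncc2)=[CH:2][CH2:6][CH2:4]1`

`C[N+:5]([C-:9](c1ccccc1F)[CH:2]=[CH2:6])=[CH2:4]>>C[N:5]1[C:9](c2ccccc2F)=[CH:2][CH2:6][CH2:4]1`

The two reactions drawn here belong to one class: read from left to right, each is a 1,5-electrocyclisation of a C-vinyl azomethine ylide.

Single change between the two: the aryl group on C9, a pyridine ring joined through its para carbon in the 4-pyridyl member and a fluorinated benzene ring in the 2-fluorophenyl member. Everything else is drawn identically. In the 4-pyridyl member the ring nitrogen stands para to the ring carbon bonded to C9; in the 2-fluorophenyl member the fluorine stands ortho to that carbon. Each reactant is an open chain: N5 carries a methyl group, is double-bonded to the methylene carbon C4 and singly bonded to C9, with a formal plus on N5 and a formal minus on C9. C9 also carries the vinyl unit, C2 double-bonded to the terminal C6. Bond changes, the same for both members: C4-C6 forms, and no bond breaks outright. N5-C4 drops to a single bond, C2-C6 drops to a single bond, and C9-C2 rises to a double bond. So the changed group sits on C9, an atom that is neither end of C4-C6 but does gain a double bond to C2. Each product is neutral and holds a five-membered ring with one nitrogen. Going round it: N5, C9, C2, C6, C4. The aryl group stays on C9 and the methyl group on N5.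

A barrier means, for both members, the height above the reactant at its lowest located minimum; at 1.0 kcal/mol or less a gap counts as too close to call; each structure is the one optimised at B3LYP-D3(BJ)/def2-SVP, whatever the level of its energy; the kind of energy and the medium stay the same throughout: electronic energy, in the gas phase.

At B3LYP-D3(BJ)/def2-SVP one finds a barrier of 10.8 kcal/mol for the 4-pyridyl member and of 12.0 kcal/mol for the 2-fluorophenyl member; the 4-pyridyl member's is the lower by 1.2 kcal/mol.

The barriers at ωB97M-V/def2-TZVP are 9.1 kcal/mol for the 4-pyridyl member and 10.6 kcal/mol for the 2-fluorophenyl member; between the two lies a gap of 1.5 kcal/mol, the 4-pyridyl member being the lower.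

With the change of level the 4-pyridyl member's barrier moves by -1.7 kcal/mol and the 2-fluorophenyl member's by -1.4 kcal/mol; the gap, the 2-fluorophenyl member's barrier less the 4-pyridyl member's, goes from +1.2 kcal/mol to +1.5 kcal/mol: a move of 0.3 kcal/mol.

Over 123 counted pairs, made of 79 reactions of this class, a barrier's move has a median size of 0.8 kcal/mol, a gap's move one of 0.3 kcal/mol, and eight of ten gaps move by no more than 1.1 kcal/mol; counted over the 61 pairs whose gap is called at B3LYP-D3(BJ)/def2-SVP: the same order at ωB97M-V/def2-TZVP in 50, the other order in none, too close to call in 11; this pair is one of those counted.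

Turning to a further pair of the class, the gap at ωB97M-V/def2-TZVP is estimated as the gap at B3LYP-D3(BJ)/def2-SVP, plus or minus 1.1 kcal/mol in eight cases of ten; against a gap's 0.3 kcal/mol, a barrier's own median move is 0.8 kcal/mol: twice as much or more; these numbers are on the change of level alone, not on how true either level is.

This pair's gap moves by 0.3 kcal/mol, within the allowance of 1.1 kcal/mol; and the order stands: the lower barrier is the 4-pyridyl member's at B3LYP-D3(BJ)/def2-SVP and at ωB97M-V/def2-TZVP.

How often such an estimate holds was counted on some computed cases of the class; for further cases it may hold less often.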